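The diene `CO[C:7]1=[CH:4][CH:3]=[CH:6]C1` is a ring of five carbons. C7, at one end of its diene, carries a methoxy group, while C6, at the other end, carries one hydrogen. C4 and C3 lie between them, and a ring methylene links C6 back to C7. The aldehyde `c1coc([CH:8]=[O:1])n1` has its carbonyl carbon C8 bonded to the oxazole ring, at the ring carbon between oxygen and nitrogen, and O1 is the carbonyl oxygen. C8 carries one hydrogen besides.

Which bonds can form between these two molecules? The carbonyl group can add across the ends of the diene in two ways. In the meta pairing C6-C8 forms and C7-O1 forms, as the exo meta path draws it: `CO[C:7]1=[CH:4][CH:3]=[CH:6]C1.c1coc([CH:8]=[O:1])n1>>CO[C@@:7]12C[C@@H:6]([CH:3]=[CH:4]1)[C@H:8](c1ncco1)[O:1]2`. In the ortho pairing C7-C8 forms and C6-O1 forms, as the exo ortho path draws it: `CO[C:7]1=[CH:4][CH:3]=[CH:6]C1.c1coc([CH:8]=[O:1])n1>>CO[C@:7]12C[C@H:6]([CH:3]=[CH:4]1)[O:1][C@H:8]2c1ncco1`. Each pairing also comes in an exo and an endo form, with the same two new bonds. The exo meta path ends at `CO[C@:7]12[CH:4]=[CH:3][C@H:6](C1)[C@H:8](c1ncco1)[O:1]2`, the exo ortho path at `CO[C@@:7]12[CH:4]=[CH:3][C@@H:6](C1)[O:1][C@H:8]2c1ncco1`, the endo meta path at `CO[C@:7]12[CH:4]=[CH:3][C@H:6](C1)[C@@H:8](c1ncco1)[O:1]2` and the endo ortho path at `CO[C@:7]12[CH:4]=[CH:3][C@H:6](C1)[O:1][C@H:8]2c1ncco1`. On all four, C3-C4 rises to a double bond, C6-C3 drops to a single bond, C4-C7 drops to a single bond and C8-O1 drops to a single bond. At the transition state of each path the reacting atoms form a ring of six atoms.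

Which pairing ought to suit these two partners? The forecaster reasoned that the methoxy group on C7 would push electron density to C6. It thought that C8 would be the electrophilic end of the carbonyl group and would seek out that terminus. The forecaster judged that the meta pairing would be the matched one, with a carbon at C7 bearing two oxygens and well stabilized. The forecaster expected that both meta paths would have barriers below both ortho paths, where oxygen would attack C6, which the forecaster here mistakenly called electron-poor though it is the electron-rich end of the diene, and C8 would have to sit next to the methoxy-bearing C7. The forecaster expected that the endo meta path would lie below the exo meta path, since the oxazole ring might find a mild stabilizing contact with the forming framework. The forecaster expected that the exo ortho path would lie below the endo ortho path, on the mistaken premise that the endo arrangement should press the oxazole ring against the methylene and methoxy groups; it is the exo arrangement that turns that ring toward the methylene.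

Energies are given in electronic energy at ωB97M-V/def2-TZVP//B3LYP-D3(BJ)/def2-SVP in the gas phase and a barrier is counted from the separated molecules, unless something else is named. The blind forecast that the barriers would rise in the order the endo meta path, the exo meta path, the exo ortho path and the endo ortho path holds as far as the calculation tells them apart: in rising order of the barrier in electronic energy above the separated molecules at ωB97M-V/def2-TZVP//B3LYP-D3(BJ)/def2-SVP in the gas phase: the endo meta path, 9.9 kcal/mol, and the exo meta path, 10.3 kcal/mol, about the same; the endo ortho path, 18.5 kcal/mol, and the exo ortho path, 19.3 kcal/mol, about the same.

How do the paths stand against one another? Within the meta pairing, the barrier in electronic energy above the separated molecules at ωB97M-V/def2-TZVP//B3LYP-D3(BJ)/def2-SVP in the gas phase of the exo meta path and that of the endo meta path lie 0.4 kcal/mol apart, which counts as about the same, and the endo meta path and the exo meta path lie too close to name a winner. Across the two pairings, the barrier in electronic energy above the separated molecules at ωB97M-V/def2-TZVP//B3LYP-D3(BJ)/def2-SVP in the gas phase of the endo ortho path lies 8.6 kcal/mol above that of the endo meta path. For the exo form of the ortho pairing, the barrier in electronic energy above the separated molecules at ωB97M-V/def2-TZVP//B3LYP-D3(BJ)/def2-SVP in the gas phase of the exo ortho path lies 9.4 kcal/mol above that of the endo meta path.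

Next come the transition states themselves. Bond orders are Wiberg bond orders in the IAO basis, at B3LYP-D3(BJ)/def2-SVP. The transition state is central in all four paths.

Start with the meta pairing: C6-C8 has made 54% of its change in bond order at the transition state of the exo meta path, and C7-O1 has made 30% of its change in bond order. At the transition state of the exo meta path, C6-C8 is further along than C7-O1. On average the two forming bonds stand at 42% of their change in bond order at the transition state of the exo meta path. The endo form comes next: C6-C8 has made 57% of its change in bond order at the transition state of the endo meta path, and C7-O1 has made 30% of its change in bond order. C6-C8 is further along than C7-O1 at the transition state of the endo meta path. On average the two forming bonds stand at 44% of their change in bond order at the transition state of the endo meta path.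

In the ortho pairing, C7-C8 has made 46% of its change in bond order at the transition state of the exo ortho path, and C6-O1 has made 54% of its change in bond order. On average the two forming bonds stand at 50% of their change in bond order. On the endo side of that pairing, C7-C8 has made 47% of its change in bond order at the transition state of the endo ortho path, and C6-O1 has made 54% of its change in bond order. On average the two forming bonds stand at 51% of their change in bond order.

Set side by side, the four transition states give this: in rising order of the synchronicity at the transition state: the endo meta path, 0.70, and the exo meta path, 0.71, about the same; the exo ortho path, 0.91, and the endo ortho path, 0.93, about the same.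

Now the products. In rising order of the reaction energy in electronic energy between the separate, relaxed molecules of the two sides at ωB97M-V/def2-TZVP//B3LYP-D3(BJ)/def2-SVP in the gas phase: the exo meta path, -15.7 kcal/mol, and the endo meta path, -15.1 kcal/mol, about the same; the exo ortho path, -9.4 kcal/mol; the endo ortho path, -8.0 kcal/mol.

Does the reaction energy go along with the barrier here?

Among the four paths, in every pair that differs in both, the lower barrier in electronic energy above the separated molecules at ωB97M-V/def2-TZVP//B3LYP-D3(BJ)/def2-SVP in the gas phase goes with the lower reaction energy between the separate, relaxed molecules of the two sides.

Does the mean share of bond change at the transition state go along with the barrier here?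

Among the four paths, in every pair that differs in both, the lower barrier in electronic energy above the separated molecules at ωB97M-V/def2-TZVP//B3LYP-D3(BJ)/def2-SVP in the gas phase goes with the smaller mean share of their change in bond order that the two forming bonds have made at the transition state.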